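`N[C:5]1=[CH:2]O[CH2:1][CH2:8][NH:9]1`

C1-C2 is the bond to be made and C1-C8 the bond to be broken in `N[C:5]1=[CH:2]O[CH2:1][CH2:8][NH:9]1>>N/[C:5]([C@@H:2]1O[CH2:1]1)=[NH+:9]/[CH2-:8]`. In this step a carbon-carbon bond forms, a carbon-carbon bond breaks, a carbon-nitrogen single bond becomes a double bond and a carbon-carbon double bond becomes a single bond; the steps of its class, steps that start from one molecule, taken from a public data set and computed anew, all share this pattern of bonds between the same elements. Of a structure only the changing bonds, and which of them have an atom in common, decide on membership; 9 non-hydrogen atoms is the largest member's size.

What is the reactant? It is a six-membered ring of C5, C2, the ring oxygen, C1, C8 and N9, and the ring's one double bond joins C5 and C2. C5 carries an amino group, C2 carries one hydrogen, and N9 carries one hydrogen. C1 and C8 are methylene carbons, with C1 bonded to the ring oxygen and C8 bonded to N9.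

What happens at C1? C1-C8 breaks, which opens the six-membered ring. C1-C2 forms, and this new bond closes a ring around C1, C2 and the oxygen.

What is new in the product? The new ring is a three-membered one, an epoxide, and C2 is drawn in it as a stereocentre. C5-C2 drops to a single bond. C5 now bears a double bond to N9 beside its amino group. N9 bears a formal positive charge, and C8, now a methylene end, bears a formal negative charge.

Electronic energies in the gas phase, barriers from the minimum at the reactant end of the path; both levels on geometries from B3LYP-D3(BJ)/def2-SVP.

The barrier of this step: 90.2 kcal/mol at M06-2X/def2-TZVP; 91.9 kcal/mol at ωB97M-V/def2-TZVP; the move, +1.7 kcal/mol. Eight of ten of the 38 steps of its class computed alike show a move between -1.2 kcal/mol and +1.5 kcal/mol, with a median of +0.4 kcal/mol: this step lies over the upper end of that span. A small median move, +0.4 kcal/mol: the allowance is what to mind; for a next step of this class computed alike, add the class's median to its barrier at M06-2X/def2-TZVP and allow 1.6 kcal/mol either way for the barrier at ωB97M-V/def2-TZVP: of the steps counted, eight of ten or more bear that out. Taken as it is, this step's barrier at M06-2X/def2-TZVP misses the one at ωB97M-V/def2-TZVP by 1.7 kcal/mol; the class's median added gives a sum of 90.6 kcal/mol, 1.3 kcal/mol away: within the allowance; that allowance is the span's longer side from the median: a step can lie beyond the end nearer the median and within the allowance. The 38 steps counted include this step.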